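Take a look at the reaction as drawn: `N#Cc1ccc([C@H:5]2[CH:1]=[CH:10][CH2:4][CH:8]=[CH:3]2)cc1>>N#Cc1ccc(-[c:5]2[cH:1][cH:10][cH:4][cH:8][cH:3]2)cc1.[H][H]`. The step drawn here, read from left to right, is a loss of dihydrogen from a cyclohexa-1,4-diene to an arene. Which bonds have to be made and which broken? One bond forms, H5-H4, and two break, H5-C5 and C4-H4. Where do those two hydrogens sit in the reactant? You find them on the six-membered carbon ring, on two carbons that face each other across it. C5 bears H5 and a phenyl ring with a cyano group para to its bond to C5; the ring neighbours of C5 are C1 and C3. C4 is a methylene carbon: it bears H4 and a second hydrogen, and its ring neighbours are C10 and C8. What about the ring bonds? C1-C10 and C8-C3 are drawn double in the reactant and as arene bonds in the product. C5-C1, C5-C3, C10-C4 and C4-C8 are drawn single in the reactant and gain double-bond character in the product ring. And what comes out? You get dihydrogen, made of H5 and H4, and the biaryl `N#Cc1ccc(-[c:5]2[cH:1][cH:10][cH:4][cH:8][cH:3]2)cc1`, in which C5 bears no hydrogen and C4 bears one. The zero of every barrier is the reactant at its lowest located minimum; the barriers told here are electronic energies, all at B3LYP-D3(BJ)/def2-SVP; every structure stays as optimised in the gas phase; a solvent model changes the energy alone. For this step a barrier of 45.1 kcal/mol in a conductor-like polarizable continuum model of acetonitrile stands beside one of 45.3 kcal/mol in the SMD (solvation model based on density) continuum model of acetonitrile; that makes a shift of +0.2 kcal/mol. With 117 steps of this class counted, the shift of the barrier has +0.3 kcal/mol as its median and +0.2 kcal/mol to +0.3 kcal/mol as the span of eight in ten; this step, itself counted, lies at the lower edge of that span. Where a further step of this class comes in, its barrier in the conductor-like model of acetonitrile plus 0.3 kcal/mol stands for the one in the SMD model of acetonitrile, the margin being 0.1 kcal/mol (so far does the span reach from its median); the margin takes up the spread of the shift: how near a continuum model comes to a real solvent is another matter. Taking this step as the case, 45.1 kcal/mol plus 0.3 kcal/mol is 45.4 kcal/mol, beside 45.3 kcal/mol computed in the SMD model of acetonitrile, a distance of 0.1 kcal/mol, inside the margin; without the 0.3 kcal/mol of the rule the gap is 0.2 kcal/mol.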